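`CC[C:6](C)=[N+:5]=[N-:3].C[C:1]#[C:7]Br`

Let us take this case bond by bond, class. Two bonds have to be made: C6-C1 forms and N3-C7 forms. Nothing is marked as breaking outright. Here are the two molecules you start from: the diazo compound `CC[C:6](C)=[N+:5]=[N-:3]` and the bromoalkyne `C[C:1]#[C:7]Br`. In the diazo compound C6 carries an ethyl group and a methyl group and is joined to N5, which is joined in turn to the terminal N3. In the alkyne C1 carries a methyl group and C7 carries the bromine atom.

What do you get when both new bonds are in place? You get `CC[C@@:6]1(C)[N:5]=[N:3][C:7](Br)=[C:1]1C`. Trace the ring with your finger: C6, N5, N3, C7, C1 and back to C6. That is a ring of five atoms. Look also at what the drawing does to the old bonds. C6-N5 drops to a single bond. C1-C7 goes from the triple bond of the alkyne to a double bond inside the ring.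

Now write down what is open. Where on the path does the transition state lie? How high is it? How long are the two new bonds there, and how long are they once the summit is passed? Does the path run in one go, or does it pause somewhere?

You need two conventions in your notes ahead of any figure. For the energies, barriers are counted from the complex of the two partners; unless something else is named they are given in electronic energy, in the gas phase, at B3LYP-D3(BJ)/def2-SVP. For the bonding, the bond orders are of Wiberg's kind, in the IAO basis and the charges are IAO charges.

Start with the overall shape, which the calculation settles at once: the path runs in one stage. You therefore have a single summit to look for. At that summit the reacting atoms form a ring of five atoms, the same five you traced a moment ago.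

Where is the summit, then? Keep your eye on the two gaps, the one between C6 and C1 and the one between N3 and C7, and take down their lengths and bond orders: at 30% of the stretch of the path in which the bonds change the electronic energy at B3LYP-D3(BJ)/def2-SVP in the gas phase is 15.0 kcal/mol above the complex of the two partners, with C6-C1 at 2.39 Å (bond order 0.24), N3-C7 at 2.31 Å (0.23). On the position of this point the verdict of the calculation is that judged by how far the bond changes have come, the transition state is early.

How high is the climb? The path's own level yields a barrier in electronic energy above the complex of the two partners at B3LYP-D3(BJ)/def2-SVP in the gas phase that comes to 15.0 kcal/mol. A single-point energy on the same geometry gives a barrier in electronic energy above the complex of the two partners at ωB97M-V/def2-TZVP//B3LYP-D3(BJ)/def2-SVP in the gas phase that comes to 16.5 kcal/mol.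

What about the pace of the two new bonds? For one of them, C6-C1 reaches half of its change at 49% of the stretch of the path in which the bonds change. For the other, N3-C7 reaches half of its change at 55% of that stretch.

Now walk on past the summit toward the ring. Look at the same two distances again, and at the sign of the energy this time: at 73% of the stretch of the path in which the bonds change the electronic energy at B3LYP-D3(BJ)/def2-SVP in the gas phase is 14.0 kcal/mol below the complex of the two partners, with C6-C1 at 1.86 Å (bond order 0.78), N3-C7 at 1.83 Å (0.75).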